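In `FC(F)(F)c1ccc([C:1]#[CH:7])cc1.Cl[B:9](Cl)[Cl:6]>>FC(F)(F)c1ccc(/[C:1](=[CH:7]/[Cl:6])[B:9](Cl)Cl)cc1`, C1-B9 and C7-Cl6 have to be made and B9-Cl6 has to be broken.

The step drawn here, read from left to right, is a haloboration of an alkyne, boron and the halogen adding to one side over four centres.

What stands on the left? Two molecules. The first is `[CH:7]#[C:1]c1ccc(C(F)(F)F)cc1`, a terminal alkyne on a benzene ring, with a trifluoromethyl group para to the alkyne. In it, C1 is the alkyne carbon attached to the ring, and C7 is the terminal alkyne carbon, with its hydrogen. The second is `Cl[B:9](Cl)[Cl:6]`, boron trichloride, in which B9 carries three chlorine atoms, and Cl6 is the one that will change partner.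

What stands on the right? One molecule, `FC(F)(F)c1ccc(/C(=C/Cl)B(Cl)Cl)cc1`, an alkenyl dichloroborane.

Which carbon takes which atom? B9 ends up on C1, the ring-bearing carbon. Cl6 ends up on C7, the terminal carbon.

What becomes of the bond between these two carbons? C1-C7 is a triple bond on the left and a double bond on the right.

What happens at boron? C1 takes the place on B9 that Cl6 held.

How do the new partners stand across the double bond? As drawn, B9 and Cl6 are cis to each other, and the benzene ring is trans to Cl6.

A reaction energy here is the product side's energy less the reactant side's, taken between the separate, relaxed molecules of the two sides; geometries, harmonic frequencies and energies are all computed at B3LYP-D3(BJ)/def2-SVP in the gas phase; throughout this class two molecules become one. For this step the calculation gives a reaction energy of -18.0 kcal/mol in electronic energy and of -15.6 kcal/mol with zero-point energy: its correction is +2.4 kcal/mol.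

Every vibration keeps some energy even at absolute zero, its zero-point energy; where two molecules join, part of their translation and rotation turns into new vibrations, which add to the product side's zero-point energy. Over all 22,029 computed steps in which two molecules become one, whatever their class, none larger than 28 non-hydrogen atoms, the median of the corrections is +4.5 kcal/mol and four in five fall between +3.4 kcal/mol and +5.6 kcal/mol; a step of an unknown class can go by this: add 4.5 kcal/mol to its electronic reaction energy, give or take 1.1 kcal/mol. That margin comes from the classes counted, most of them cycloadditions, and holds less often outside them.

Set apart as this class, 62 counted steps show a median correction of +2.7 kcal/mol, with +2.4 kcal/mol to +3.1 kcal/mol for four in five; this step lies at the lower end of that range. To estimate the reaction energy with zero-point energy of a further step of this class, add 2.7 kcal/mol to its electronic reaction energy and allow 0.4 kcal/mol (how far that range reaches from its median); the margins told here describe the correction's spread, not the reaction energy's accuracy.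

This step by the coarser rule: -13.5 kcal/mol, against -15.6 kcal/mol from the calculation, a gap of 2.1 kcal/mol, outside that rule's margin of 1.1 kcal/mol. The class's rule on this step: -18.0 kcal/mol plus 2.7 kcal/mol gives -15.3 kcal/mol, 0.3 kcal/mol from the computed -15.6 kcal/mol, inside the class's margin of 0.4 kcal/mol; here the class's rule comes nearer.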